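`CC(C)(C)[C:9]#[N+:8][CH2-:7].CS[C:5]#[CH:3]>>CS[C:5]1=[CH:3][C:9](C(C)(C)C)=[N:8][CH2:7]1`

`CC(C)(C)[C:9]#[N+:8][CH2-:7].Br[C:5]#[CH:3]>>CC(C)(C)[C:9]1=[N:8][CH2:7][C:5](Br)=[CH:3]1`

Taken from left to right as drawn, each of the two reactions is a 1,3-dipolar cycloaddition of a nitrile ylide to an alkyne.

The methylthio member and the bromo member share one and the same nitrile ylide, with a tert-butyl group on C9, and in both the alkyne has its hydrogen on C3. On the left-hand side of each reaction, the ylide has a triple bond between C9 and N8, a formal positive charge on N8 and a formal negative charge on the methylene carbon C7. Its partner has a triple bond between C3 and C5. The right-hand side of each reaction holds one molecule, a five-membered ring of C3, C5, C7, N8 and C9, with no formal charge. Two bonds are new there, the same two in both members: C9-C3 forms, and C7-C5 forms. Every bonded pair of atoms on the left-hand side is still bonded on the right-hand side, but C3-C5 and C9-N8, each drawn triple on the left, are drawn double on the right. The one group changed is the substituent on C5. In the methylthio member, sulfur is bonded to C5 and carries a methyl group, one bond away from C5; in the bromo member, bromine itself is bonded to C5. On both sides the group sits on C5: an alkyne carbon on the left-hand side, a ring atom on the right-hand side.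

The same structures, those optimised in the gas phase, are used in both media; for both members the reaction energy is taken between the separate, relaxed molecules of the two sides, right-hand side less left-hand side; lower means further towards the negative; at 1.0 kcal/mol or less apart, two reaction energies are too close to call; what is compared throughout is the electronic reaction energy at B3LYP-D3(BJ)/def2-SVP.

The methylthio member has a reaction energy of -97.3 kcal/mol in the gas phase, the bromo member one of -100.6 kcal/mol: a difference of 3.3 kcal/mol, and the bromo member lies lower.

In a conductor-like polarizable continuum model of toluene the reaction energy of the methylthio member is -96.9 kcal/mol and that of the bromo member -100.2 kcal/mol; the two differ by 3.3 kcal/mol, with the bromo member the lower.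

On paper, the bromo member's reaction forwards and the methylthio member's backwards add up to an exchange, whose energy is the bromo member's reaction energy less the methylthio member's.

As the medium changes, the methylthio member's reaction energy shifts by +0.4 kcal/mol, the bromo member's by +0.4 kcal/mol; the difference is -3.3 kcal/mol both times: unchanged to the tenth.

For this class the count runs over 330 pairs, which draw on 305 reactions: by size, reaction energies shift by 0.6 kcal/mol in the median and differences change by 0.2 kcal/mol; eight in ten differences change by no more than 0.3 kcal/mol; for the 193 pairs that can be ranked in the gas phase, the ranking in the conductor-like model of toluene is the same in 183, reversed in none and too close to call in 10; this pair was itself counted for the class.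

Given a further pair from this class, take the difference as it stands in the gas phase and use that value in the conductor-like model of toluene: eight pairs out of ten stay within 0.3 kcal/mol; the lower member stays the lower in 183 of 193 pairs that can be ranked; for a single reaction energy the median shift is 0.6 kcal/mol: at least twice a difference's 0.2 kcal/mol; agreement between the two settings is counted; the accuracy of the continuum model is a separate matter.

The rule holds exactly here: the difference is the same to the tenth at both settings; the bromo member stays the lower member, in the gas phase and in the conductor-like model of toluene.

How often such an estimate holds was counted on some computed cases of the class; for further cases it may hold less often.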